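Bonds to make and break in `CC(C)(C)[CH:8]=[N+:3]=[N-:6].FC(F)[C:7]#[CH:2]>>CC(C)(C)[C@H:8]1[N:3]=[N:6][CH:2]=[C:7]1C(F)F`: C8-C7 and N6-C2 are the two new ones, and neither reactant loses a bond outright. The step drawn here, read from left to right, is a 1,3-dipolar cycloaddition of a diazo compound to an alkyne. The diazo compound is `CC(C)(C)[CH:8]=[N+:3]=[N-:6]`: C8 is its carbon end, N6 its terminal nitrogen, and N3 the nitrogen between them. As drawn, N3 carries a formal plus charge and N6 a formal minus charge. A tert-butyl group and one hydrogen sit on C8. The alkyne is `[CH:2]#[C:7]C(F)F`, with its triple bond between C7 and C2. A difluoromethyl group sits on C7 and one hydrogen on C2, which makes this a terminal alkyne. The product `CC(C)(C)[C@H:8]1[N:3]=[N:6][CH:2]=[C:7]1C(F)F` is a single neutral molecule built on a five-membered ring, with no formal charges left. The regiochemistry as drawn: the diazo carbon C8 bonds to C7, the alkyne carbon with the difluoromethyl group, and the terminal nitrogen N6 bonds to C2, the alkyne carbon with the hydrogen. C8-N3 drops to a single bond. C7-C2 is a double bond on the product side, where the alkyne has a triple bond. C8 is drawn as a stereocentre in the product. The two reaction energies told here are taken between the separate, relaxed molecules of the two sides, as the product side's energy less the reactant side's; the level is B3LYP-D3(BJ)/def2-SVP in the gas phase, for geometries and harmonic frequencies too; the class is one in which two molecules become one; 298.15 K, every species an ideal gas at 1 atm. The correction of this step is +19.9 kcal/mol: its reaction energy is -62.1 kcal/mol in electronic energy and -42.2 kcal/mol in free energy. Two molecules end as one, so free motion has turned into vibration: the entropy term alone comes to +16.2 kcal/mol; the remaining +3.7 kcal/mol of the correction comes from zero-point energy and thermal enthalpy. Across all classes, over 22,021 computed steps in which two molecules become one (none larger than 28 non-hydrogen atoms), around a median of +18.1 kcal/mol, four in five of the corrections lie from +16.1 kcal/mol to +19.7 kcal/mol; a step of an unknown class can go by this: add 18.1 kcal/mol to its electronic reaction energy, give or take 2.0 kcal/mol. That count is mostly of cycloadditions, though, and a whole class of any kind can lie outside its margin, often at about 15 kcal/mol. Among 479 counted steps of this class the median correction is +17.6 kcal/mol; +15.8 kcal/mol to +19.3 kcal/mol holds four in five; this step's own correction lies over that range. On a further step of the class the estimate of the reaction energy in free energy is its electronic reaction energy plus 17.6 kcal/mol, give or take 1.8 kcal/mol (how far that range reaches from its median); it is the correction's spread that the margin measures: how accurate the reaction energy is at this level is another matter. For this step the count of molecules alone leads to -44.0 kcal/mol, the calculation to -42.2 kcal/mol: a gap of 1.8 kcal/mol, inside the count's margin of 2.0 kcal/mol. By the class's rule the estimate is -62.1 kcal/mol plus 17.6 kcal/mol, or -44.5 kcal/mol: a gap of 2.3 kcal/mol to the computed -42.2 kcal/mol, outside that rule's margin of 1.8 kcal/mol; of the two the rule by the count of molecules lands nearer.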